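Bonds to make and bonds to break, by label, in this step: `[CH2:2]=[O+:6][O-:7].O=C1CC[CH:8]=[C:9]1Br>>O=C1CC[C@@H:8]2[O:7][O:6][CH2:2][C@:9]12Br`. As drawn, from left to right, this step is a 1,3-dipolar cycloaddition of a carbonyl oxide to an alkene. Two bonds form, C2-C9 and O7-C8, and no bond is drawn as broken. C2-O6 drops to a single bond; C9-C8 drops to a single bond as well.

Left side, first molecule: `[CH2:2]=[O+:6][O-:7]`, the carbonyl oxide, a chain of three heavy atoms. Its methylene carbon C2 is double-bonded to O6, which has the formal plus charge, and O7 at the end has the formal minus charge. Left side, second molecule: `O=C1CC[CH:8]=[C:9]1Br`, a five-membered cyclic ketone with one double bond in the ring. In it, C9 carries a bromine atom and is joined to the carbonyl carbon, while C8 carries one hydrogen and is joined to a ring methylene.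

Right side, one molecule: `O=C1CC[C@@H:8]2[O:7][O:6][CH2:2][C@:9]12Br`, a fused bicyclic ketone, two five-membered rings sharing one bond. The new ring runs through C2, O6, O7, C8 and C9, with an oxygen-oxygen single bond in it, and it shares C9-C8 with the ketone ring. C2 is a methylene between O6 and C9. C9 has bromine, the carbonyl carbon, C8 and C2 as its four neighbours. C8 and C9 are both drawn as stereocentres, and the product carries no formal charges.

A reaction energy is the difference between the separate, relaxed molecules of the two sides; the geometries come from B3LYP-D3(BJ)/def2-SVP and stay the same at both levels; the comparison is of electronic energies in the gas phase. From B3LYP-D3(BJ)/def2-SVP to ωB97M-V/def2-TZVP this step's reaction energy goes from -63.7 kcal/mol to -67.2 kcal/mol: a shift of -3.5 kcal/mol. In this class, with 241 steps counted, the median shift is -4.2 kcal/mol, with eight of ten between -5.1 kcal/mol and -3.0 kcal/mol; this step is among those counted and lies inside that span. As to a further step of the class, take 4.2 kcal/mol off its reaction energy at B3LYP-D3(BJ)/def2-SVP to estimate the one at ωB97M-V/def2-TZVP, usually to within 1.2 kcal/mol, that span's farthest reach from its median; the margin tells how well the one level can stand in for the other in this class, not how accurate either is. This step by the rule: -63.7 kcal/mol less 4.2 kcal/mol comes to -67.9 kcal/mol; the calculation at ωB97M-V/def2-TZVP has -67.2 kcal/mol, 0.7 kcal/mol away, inside the margin.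

How often such an estimate holds was counted on some computed cases of the class; for further cases it may hold less often.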